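How high is the barrier when `CO[c:6]1[cH:1][cH:8][cH:4]o1` adds `C/[CH:5]=[CH:7]/C#N` to give `CO[C@@]12C=C[C@@H](O1)[C@@H](C#N)[C@@H]2C`, and which numbers can stand for that one saddle point?

Six reacting atoms make up the ring in which the bonds change, in an exo transition state: C6, C1, C8 and C4 from the oxygen-containing ring, C7 and C5 from the alkene. C6 carries the methoxy group, C7 the cyano group and C5 the methyl group. Two new bonds link the molecules: C6-C5 forms and C4-C7 forms. C5-C7 drops to a single bond. C6-C1 and C8-C4 drop to single bonds, and C1-C8 rises to a double bond. The ring oxygen stays bonded to C6 and C4 and ends up as a bridge between them. The step drawn here, read from left to right, is a Diels-Alder reaction.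

Three questions stay open. From which minimum is the climb counted? What do other levels of theory give on the same geometries? What does a continuum solvent add?

What follows is electronic energy at ωB97M-V/def2-TZVP on geometries from B3LYP-D3(BJ)/def2-SVP in the gas phase wherever nothing else is named, with each barrier counted from the separated molecules. The two molecules reach the saddle point over a barrier of 20.6 kcal/mol in electronic energy above the separated molecules at ωB97M-V/def2-TZVP//B3LYP-D3(BJ)/def2-SVP in the gas phase.

The count has a second starting point. From there the same saddle point carries a barrier of 25.6 kcal/mol in electronic energy above the complex of the two partners at ωB97M-V/def2-TZVP//B3LYP-D3(BJ)/def2-SVP in the gas phase. How far apart do the two starting points lie? Counted from the complex of the two partners the barrier in electronic energy at B3LYP-D3(BJ)/def2-SVP in the gas phase is 6.8 kcal/mol higher than counted from the separated molecules. Keep basis-set superposition in mind: with a double-zeta basis, partners that sit close use each other's basis functions, so the complex and the saddle point both come out a few kcal/mol too low relative to the separated molecules.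

Next comes the level of theory, with the geometries held fixed. With the saddle point and the minima on both sides kept as optimised at B3LYP-D3(BJ)/def2-SVP, the barrier in electronic energy above the separated molecules in the gas phase comes to 17.2 kcal/mol at B3LYP-D3(BJ)/def2-SVP, 18.5 kcal/mol at M06-2X/6-311+G(d,p), 16.9 kcal/mol at PBE0-D3(BJ)/def2-TZVP, 20.9 kcal/mol at ωB97X-D/6-311+G(d,p) and 20.6 kcal/mol at ωB97M-V/def2-TZVP. Each level can also be set beside the one that produced the geometries. Set against B3LYP-D3(BJ)/def2-SVP, M06-2X/6-311+G(d,p)//B3LYP-D3(BJ)/def2-SVP raises the barrier, counted from the separated molecules, by 1.2 kcal/mol, both in electronic energy in the gas phase. In the second comparison, set against B3LYP-D3(BJ)/def2-SVP, PBE0-D3(BJ)/def2-TZVP//B3LYP-D3(BJ)/def2-SVP moves the barrier, counted from the separated molecules, by 0.3 kcal/mol, which counts as about the same, both in electronic energy in the gas phase. In the third comparison, set against B3LYP-D3(BJ)/def2-SVP, ωB97X-D/6-311+G(d,p)//B3LYP-D3(BJ)/def2-SVP raises the barrier, counted from the separated molecules, by 3.7 kcal/mol, both in electronic energy in the gas phase.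

Solvent enters at the end, through two continuum models for each of two solvents. For one solvent, going from the gas phase to a conductor-like polarizable continuum model of acetonitrile at B3LYP-D3(BJ)/def2-SVP, in electronic energy, raises the barrier, counted from the separated molecules, by 1.2 kcal/mol, and going from the gas phase to the SMD (solvation model based on density) continuum model of acetonitrile at B3LYP-D3(BJ)/def2-SVP, in electronic energy, raises the barrier, counted from the separated molecules, by 1.3 kcal/mol. For the other, going from the gas phase to a conductor-like polarizable continuum model of toluene at B3LYP-D3(BJ)/def2-SVP, in electronic energy, moves the barrier, counted from the separated molecules, by 0.7 kcal/mol, which counts as about the same, and going from the gas phase to the SMD (solvation model based on density) continuum model of toluene at B3LYP-D3(BJ)/def2-SVP, in electronic energy, raises the barrier, counted from the separated molecules, by 1.2 kcal/mol.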